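A: Two bonds are at stake in `C[N:2]([CH:4]=[O:7])[SiH:9](C)C>>C/[N:2]=[CH:4]/[O:7][SiH:9](C)C`: Si9-O7 forms and Si9-N2 breaks.

B: What happens to the atoms between them?

A: N2 carries a methyl group and C4 carries one hydrogen on both sides of the arrow. As drawn, N2-C4 rises to a double bond and C4-O7 drops to a single bond. The silicon keeps its two methyl groups and its hydrogen, and its partner changes from N2 to O7.

B: What do we call that?

A: The step drawn here, read from left to right, is a 1,3-shift of a silyl group from nitrogen to oxygen.

B: Then the open questions. How high is the saddle point between the two ends? And when one saddle point can be quoted as several numbers, which of them do we mean by the barrier?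

A: The meaning has to be fixed before any number enters. Barriers are counted from the reactant at its lowest located minimum; unless something else is named they are given in electronic energy, in the gas phase, at ωB97M-V/def2-TZVP//B3LYP-D3(BJ)/def2-SVP.

B: And on that footing?

A: The step needs a barrier in electronic energy above the reactant at its lowest located minimum at ωB97M-V/def2-TZVP//B3LYP-D3(BJ)/def2-SVP in the gas phase that comes to 17.6 kcal/mol.

B: That number rests on one set of structures and one way of getting the energy. Keep the structures and change the method: what comes out?

A: Keeping the structures of the saddle point and of the minima on both sides as B3LYP-D3(BJ)/def2-SVP gave them, the barrier in electronic energy above the reactant at its lowest located minimum in the gas phase is 20.0 kcal/mol at B3LYP-D3(BJ)/def2-SVP, 18.5 kcal/mol at B3LYP/6-31G(d), 21.2 kcal/mol at ωB97X-D/6-311+G(d,p), 20.0 kcal/mol at ωB97X-D/def2-SVP and 17.6 kcal/mol at ωB97M-V/def2-TZVP.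

B: Take them one at a time, against the method that gave the structures.

A: Going from B3LYP-D3(BJ)/def2-SVP to B3LYP/6-31G(d)//B3LYP-D3(BJ)/def2-SVP, in electronic energy in the gas phase, lowers the barrier, counted from the reactant at its lowest located minimum, by 1.5 kcal/mol.

B: Next?

A: Going from B3LYP-D3(BJ)/def2-SVP to ωB97X-D/6-311+G(d,p)//B3LYP-D3(BJ)/def2-SVP, in electronic energy in the gas phase, raises the barrier, counted from the reactant at its lowest located minimum, by 1.2 kcal/mol.

B: And the remaining shift?

A: Going from B3LYP-D3(BJ)/def2-SVP to ωB97X-D/def2-SVP//B3LYP-D3(BJ)/def2-SVP, in electronic energy in the gas phase, moves the barrier, counted from the reactant at its lowest located minimum, by 0.0 kcal/mol, which counts as about the same.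

B: Leave the saddle point now. Where does the step lead?

A: The step has a reaction energy in electronic energy between the minima at the two ends of the path at B3LYP-D3(BJ)/def2-SVP in the gas phase that comes to 3.7 kcal/mol.

B: And beside that?

A: It shows a reaction energy in electronic energy between the minima at the two ends of the path at ωB97M-V/def2-TZVP//B3LYP-D3(BJ)/def2-SVP in the gas phase that comes to 1.5 kcal/mol.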